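A: `C[NH:12][CH2:7][CH:2]=[C:13]=[O:8]>>C[NH:12][C:13](=[O:8])[CH:2]=[CH2:7]` is the first reaction, and I take its labelled atoms one by one. N12 is the nitrogen of a secondary amine: it carries a methyl group, one hydrogen and the methylene carbon C7. C7 is bonded to N12 on one side and to C2 on the other. C2 is the carbon with one hydrogen at the end of a ketene unit, C13 is the central carbon of that unit, and O8 is its oxygen.

B: The whole reactant `C[NH:12][CH2:7][CH:2]=[C:13]=[O:8]` is one chain, then, amine at one end and ketene at the other. What is each atom in the product?

A: In `C[NH:12][C:13](=[O:8])[CH:2]=[CH2:7]` N12 is an amide nitrogen, still with its methyl group and its hydrogen, and now bonded to C13. C13 is the carbonyl carbon and O8 the carbonyl oxygen. C2 and C7 are the two carbons of a vinyl group, with C7 at its methylene end.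

B: Name the bonds.

A: N12-C13 forms. C7-N12 breaks. C2-C13 drops to a single bond, and C7-C2 rises to a double bond. The carbon-oxygen bond is drawn double on both sides of the arrow and stays outside my list of drawn changes.

B: The nitrogen moves from one carbon of the chain to another. What is the shape at the transition state?

A: Four of the five labelled atoms form a ring there, and a bond that changes only in its computed order lies outside that ring.

B: And the other reaction?

A: `N[CH:4]=[CH2:10].C[N:3]=[N+:5]=[N-:9]>>C[N:3]1[N:5]=[N:9][CH:4](N)[CH2:10]1` is the second reaction. It starts from two molecules. `N[CH:4]=[CH2:10]` is an alkene with an amino group: C4 carries that amino group and one hydrogen, and C10 is the methylene end. `C[N:3]=[N+:5]=[N-:9]` is methyl azide: N3 carries the methyl group, N5 is the middle nitrogen with a positive formal charge, and N9 is the end nitrogen with a negative formal charge.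

B: Which atoms meet?

A: C4-N9 forms and C10-N3 forms. C4-C10 drops to a single bond, and N3-N5 drops to a single bond. The bond between N5 and N9 is drawn double on both sides.

B: And the product?

A: `C[N:3]1[N:5]=[N:9][CH:4](N)[CH2:10]1` is a ring of five atoms, three nitrogens and two carbons. N3 keeps its methyl group, C4 keeps its amino group, and the formal charges on N5 and N9 are gone. At the transition state the reacting atoms form a ring of five atoms.

B: Where are the two alike, read off the drawings?

A: Each ends in one molecule that holds all atoms of its starting side. Each makes a new bond from carbon to nitrogen, and each turns a carbon-carbon double bond into a single one. Every hydrogen stays on the atom that held it at the start.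

B: And where do they part?

A: The first reaction breaks one bond and forms one; the second forms two and breaks none. The first has an oxygen among its labelled atoms and ends in an open chain; the second has three nitrogens among them and ends in a ring. The first makes a new carbon-carbon double bond, the second makes none. Formal charges are drawn in the second and nowhere in the first.

B: Of the things one counts in such a pair, which separates them?

A: Two molecules go into the second reaction, one into the first reaction; in neither is a hydrogen among the atoms whose bonds form or break.

B: How high is each barrier, and in which kind of energy? First the conventions.

A: All barriers here stand at ωB97M-V/def2-TZVP on geometries from B3LYP-D3(BJ)/def2-SVP in the gas phase; the first reaction's barriers are counted from the minimum at the reactant end of the path, the second's from the separated molecules. Temperature 298.15 K; zero-point and thermal terms from the frequencies at B3LYP-D3(BJ)/def2-SVP.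

B: The barrier of the first reaction, kind by kind, in kcal/mol: 38.1 (electronic energy), 37.2 (with zero-point energy), 36.7 (enthalpy), 38.2 (free energy, harmonic, 1 atm), 38.0 (free energy, low modes after Grimme, 1 M).

A: From electronic energy to free energy, the second reaction's barrier in kcal/mol reads 23.5, 24.8 (zero-point energy added), 24.0 (enthalpy), 36.7 (free energy, harmonic, 1 atm), 35.0 (free energy, low modes after Grimme, 1 M).

B: What does zero-point energy do to each barrier?

A: In the calculation, zero-point energy shifts the first reaction's barrier by -0.9 kcal/mol and the second reaction's by +1.3 kcal/mol; 2.2 kcal/mol lies between the two steps, and the lower one is the first reaction's.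

B: Which of the steps from one kind of energy to the next is the largest in each reaction?

A: The largest single step in size is the same in both reactions, the entropy term: +1.5 kcal/mol in the first, +12.7 kcal/mol in the second.

B: How do the two steps from enthalpy to free energy stand side by side?

A: Going from enthalpy to free energy (harmonic, 1 atm) moves the second reaction's barrier by +12.7 kcal/mol and the first reaction's by +1.5 kcal/mol: the second reaction's step is the higher by 11.2 kcal/mol.

B: The last kind of energy stands at another standard state. What does that change do?

A: Moving the standard state from 1 atm to 1 M lowers the free-energy barrier by 1.9 kcal/mol at 298.15 K (RT ln 24.46) where two molecules become one saddle point, as in the second reaction, and leaves it as it is where one species goes in, as in the first reaction.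

B: Which barrier is the higher at the start of the sequence and at its end?

A: By the computed numbers, the first reaction's barrier is the higher in both: by 14.6 kcal/mol in electronic energy and by 3.0 kcal/mol in free energy (low modes after Grimme, 1 M), a gap narrower by 11.6 kcal/mol.

B: How do other pairs of this kind stand?

A: As in 100 of 100 pairs of this kind, the reaction from two molecules has the higher step from enthalpy to free energy.

B: At the saddle point the two partners are one structure: what were free motions of two whole molecules are vibrations of one; that costs entropy, and so free energy at 298.15 K.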